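Let us begin with what the forecaster has on the board and what it lacks. It has the two drawn structures, the list of bonds that change, the method and the medium. It has no geometry, no energy and no frequency. Here is the reactant, `[H]/[N:8]=[C:6]1/[C:3](O)=[CH:7]N[C:9]1=C`, and here is the product, `C=[C:9]1N[CH:7]1[C:3](O)=[C:6]=[NH:8]`.

We read the drawings ourselves. The reactant is a five-membered ring. C6 carries the exocyclic imine nitrogen N8, C3 carries the hydroxyl group, C7 is the ring carbon next to the ring nitrogen, and C9 carries the exocyclic methylene group. C9 is joined to C6 on one side and to the ring nitrogen on the other. In the product C9-C7 forms and C6-C9 breaks. C9, C7 and the ring nitrogen now make a three-membered ring, and C6 stands outside it, between C3 and N8, with a double bond drawn to each. C3-C7 drops to a single bond and C3-C6 rises to a double bond.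

Now the forecast. The forecaster pictured the step as a shift of C9 from C6 to C7. It reasoned that the small ring and the cumulated double bonds at C6 would both be costly, and that the conjugation of the reactant would be given up. The forecaster thought the hydroxyl and methylene groups could not make up for this. On that reasoning it expected a very high barrier. For the geometry, the forecaster argued that C6-C9 would have to be largely broken so that C9 could come within bonding reach of C7. It expected C9 to bridge the two carbons at the saddle point, with C6-C9 stretched and C9-C7 already contracted. The forecaster concluded that the transition state should be late.

We turn to the calculation and start with geometry. The reacting atoms form a ring of four atoms at the saddle point, and the path has a single stage. The vibration that carries the molecule over the top has a single imaginary frequency of 700i cm-1.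

The new bond is our opening question. In the optimised saddle point we find a C9-C7 distance of 1.65 Å at the transition state, against a C9-C7 distance of 1.46 Å at the product end of the path. On this length, the blind forecast of 1.85 Å for C9-C7 at the transition state was 0.20 Å too long.

Next the bond that opens the five-membered ring. It starts with a C6-C9 distance of 1.50 Å at the reactant end of the path, and the saddle point shows a C6-C9 distance of 1.99 Å at the transition state. The forecast of 2.05 Å for C6-C9 was 0.06 Å too long, which counts as a hit. In the motion itself, C6-C9 makes up 70% of the stretching of the two forming and breaking bonds in the imaginary mode.

How far have the bonds come? A word on the bookkeeping: bond orders are Wiberg bond orders in the IAO basis and charges are IAO charges, at B3LYP-D3(BJ)/def2-SVP. By that count, C9-C7 has made 66% of its change in bond order at the transition state, and C6-C9 has made 59% of its change in bond order. The other reacting bonds of the framework have moved as well: we see a C3-C6 bond order of 1.39 and a C3-C7 bond order of 1.18. Averaging the pair, the two forming and breaking bonds have made 62% of their change in bond order on average. As for where the saddle point sits along the path, the blind forecast that the transition state would be late holds: this is a late transition state.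

What remains is the height. Our convention for energies: what follows is electronic energy at M06-2X/def2-TZVP on geometries from B3LYP-D3(BJ)/def2-SVP in the gas phase wherever nothing else is named, with each barrier counted from the minimum at the reactant end of the path. Between the two ends the computed path has a reaction energy of 56.4 kcal/mol in electronic energy between the minima at the two ends of the path at M06-2X/def2-TZVP//B3LYP-D3(BJ)/def2-SVP in the gas phase. The climb to the four-atom ring comes out as a barrier of 94.9 kcal/mol in electronic energy above the minimum at the reactant end of the path at M06-2X/def2-TZVP//B3LYP-D3(BJ)/def2-SVP in the gas phase. Set against that number, the blind forecast of 58.0 kcal/mol for the barrier in electronic energy above the minimum at the reactant end of the path at M06-2X/def2-TZVP//B3LYP-D3(BJ)/def2-SVP in the gas phase was 36.9 kcal/mol too low.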